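Start with the drawing, the part of this story that anyone can check: `CC(C)(C)[N:6]=[N+:8]=[N-:1].C/[CH:2]=[CH:5]\C=O>>CC(C)(C)[N:6]1[N:8]=[N:1][C@@H:5](C=O)[C@H:2]1C` The tert-butyl group sits on N6, one end of the azide. N1 is the other end and carries no group, and between the two stands N8. On the alkene, C2 bears a methyl group and C5 bears the aldehyde group.

Which bonds have to change? Two bonds form, N6-C2 and N1-C5. C2-C5 drops to a single bond, and N6-N8 drops to a single bond as well. As drawn, from left to right, this step is a 1,3-dipolar cycloaddition of an azide to an alkene.

A drawing carries no height, though. What has to be known before a barrier means anything? Its geometry, to begin with. The saddle point and the minima on both sides were optimised at B3LYP-D3(BJ)/def2-SVP, and each other level named here is a single point on those geometries. At the saddle point the reacting atoms form a ring of five atoms, and the carbonyl group on C5 is s-cis, its oxygen on the same side of its bond to C5 as the double bond C2-C5. Three questions remain open. How high is the barrier on these geometries? How far does that number differ from level to level? What does each level say of the reaction energy?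

Here the level is B3LYP-D3(BJ)/def2-SVP in the gas phase, energies are told in electronic energy and a barrier is measured from the separated molecules, save where something else is named. The geometry's own level arrives at a barrier that comes to 12.3 kcal/mol in electronic energy above the separated molecules at B3LYP-D3(BJ)/def2-SVP in the gas phase. Is one figure enough to go on? A sceptic asks for further levels on the very same structures. The second level brings a barrier that comes to 19.1 kcal/mol in electronic energy above the separated molecules at M06-2X/def2-TZVP//B3LYP-D3(BJ)/def2-SVP in the gas phase. A third level returns a barrier that comes to 14.9 kcal/mol in electronic energy above the separated molecules at PBE0-D3(BJ)/def2-TZVP//B3LYP-D3(BJ)/def2-SVP in the gas phase. The fourth level contributes a barrier that comes to 15.3 kcal/mol in electronic energy above the separated molecules at ωB97X-D/def2-SVP//B3LYP-D3(BJ)/def2-SVP in the gas phase.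

Now the two ends of the step: what separates the molecules on the left from the product on the right? The geometry's own level has a reaction energy that comes to -20.5 kcal/mol in electronic energy between the separate, relaxed molecules of the two sides at B3LYP-D3(BJ)/def2-SVP in the gas phase. The second level has a reaction energy that comes to -22.4 kcal/mol in electronic energy between the separate, relaxed molecules of the two sides at M06-2X/def2-TZVP//B3LYP-D3(BJ)/def2-SVP in the gas phase. The third level brings a reaction energy that comes to -23.7 kcal/mol in electronic energy between the separate, relaxed molecules of the two sides at PBE0-D3(BJ)/def2-TZVP//B3LYP-D3(BJ)/def2-SVP in the gas phase. The fourth level reports a reaction energy that comes to -28.7 kcal/mol in electronic energy between the separate, relaxed molecules of the two sides at ωB97X-D/def2-SVP//B3LYP-D3(BJ)/def2-SVP in the gas phase.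

How far apart, then, do the barriers lie, each set against the level where the geometry was found? Begin with the second level: with B3LYP-D3(BJ)/def2-SVP as the reference, M06-2X/def2-TZVP//B3LYP-D3(BJ)/def2-SVP gives a barrier, counted from the separated molecules, that is 6.8 kcal/mol higher, in electronic energy in the gas phase. Then, with B3LYP-D3(BJ)/def2-SVP as the reference, PBE0-D3(BJ)/def2-TZVP//B3LYP-D3(BJ)/def2-SVP gives a barrier, counted from the separated molecules, that is 2.6 kcal/mol higher, in electronic energy in the gas phase. For the remaining level, with B3LYP-D3(BJ)/def2-SVP as the reference, ωB97X-D/def2-SVP//B3LYP-D3(BJ)/def2-SVP gives a barrier, counted from the separated molecules, that is 3.0 kcal/mol higher, in electronic energy in the gas phase.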